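Bonds to break and bonds to re-order, read off `C/C(C1OCCO1)=[C:4]1\[CH2:9][C:7](=O)[O:6]1>>CC(C1OCCO1)=[C:4]=[O:6].O=[C:7]=[CH2:9]`: C9-C4 and C7-O6 break, while C9-C7 and O6-C4 each rise to a double bond. The step drawn here, read from left to right, is a [2+2] cycloreversion of a 4-alkylidene beta-lactone to two ketenes.

The reactant is a four-membered ring with a double bond leading out of it. In ring sequence the atoms are C4, then the methylene carbon C9, then the carbonyl carbon C7, then the ring oxygen O6, which is bonded back to C4. C4 carries no hydrogen: it has its ring bonds to C9 and O6, and its double bond goes to an alkylidene carbon outside the ring. That alkylidene carbon bears a methyl group and a cyclic acetal. The acetal is a five-membered ring of two oxygens and three carbons, attached through the carbon bonded to both oxygens. C9 bears two hydrogens beyond its ring neighbours C4 and C7. C7 has its carbonyl oxygen outside the ring, and its other two bonds go to C9 and O6. O6 links C4 and C7, so the ring holds an enol ester. The methyl group, the acetal and the hydrogens on C9 keep all their bonds as drawn.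

C9-C4 and C7-O6 are opposite edges of the ring, so cutting them gives two fragments of two ring atoms each: C4 with O6, and C9 with C7. The bigger ketene has C4 doubly bonded to both O6 and the alkylidene carbon, and it carries the methyl group and the acetal. The other is the unsubstituted ketene: C7 is doubly bonded to both C9 and its carbonyl oxygen, and C9 is a methylene end.

In this class one molecule passes through the saddle point; level, geometries and harmonic frequencies: B3LYP-D3(BJ)/def2-SVP; an ideal gas, 298.15 K, 1 atm; barriers count from the reactant at its lowest located minimum. Added here are the changes in zero-point energy and thermal enthalpy and the entropy term, which is minus the temperature times the change in entropy. A correction of -3.6 kcal/mol leads from 49.5 kcal/mol in electronic energy to 45.9 kcal/mol in free energy. The entropy term alone comes to -1.0 kcal/mol: a single molecule keeps its translation and nearly all its rotation on the way to the saddle point. In the 55 reactions counted for this class the median correction is -3.2 kcal/mol, four in five from -3.7 kcal/mol to -2.8 kcal/mol; here it lies inside that range. Among these reactions a correction of -3.2 kcal/mol brought the electronic barrier to the one in free energy, within a margin of 0.5 kcal/mol, in at least four cases in five. For this reaction the median correction gives 46.3 kcal/mol, the computed barrier 45.9 kcal/mol: a gap of 0.4 kcal/mol, inside the margin.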